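`[CH:7]#[N+:3][CH2-:8].CC(=O)OC[C:5]#[C:2]C`

Two bonds have to be made in this step, C7-C5 and C8-C2, and the drawing marks no bond as broken. The reaction as drawn is `[CH:7]#[N+:3][CH2-:8].CC(=O)OC[C:5]#[C:2]C>>CC(=O)OC[C:5]1=[C:2](C)[CH2:8][N:3]=[CH:7]1`. The step drawn here, read from left to right, is a 1,3-dipolar cycloaddition of a nitrile ylide to an alkyne.

The left partner, `[CH:7]#[N+:3][CH2-:8]`, is a chain of three heavy atoms. C7 carries one hydrogen and is triply bonded to N3, which bears the formal positive charge, and N3 is joined to C8, a methylene end with the formal negative charge. The other partner, `C[C:2]#[C:5]COC(C)=O`, holds the triple bond C5-C2. C2 carries a methyl group, and C5 carries the methylene group of the acetate ester, so neither carbon of the triple bond has a hydrogen. Each new bond joins one end of the three-atom chain to one carbon of that triple bond: C7 goes to C5, and C8 goes to C2.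

The product, `CC(=O)OC[C:5]1=[C:2](C)[CH2:8][N:3]=[CH:7]1`, holds one ring of five atoms. Walking round it from C7, one meets C5, C2, C8 and N3, and then C7 again. C5-C2 is a double bond in that ring, and so is the link between N3 and C7. The drawing leaves N3 and C8 with no formal charge, the methyl group stays on C2, and the ester chain stays on C5.

Where on the path does the transition state lie? The transition state lies at 26% of the stretch of the path in which the bonds change.

For C7-C5 and C8-C2 the yardstick is the bond order: bond orders are Wiberg bond orders in the IAO basis and charges are IAO charges. How much of their change have these two bonds made at that point? The two forming bonds have made 20% of their change in bond order at the transition state, on average: by that measure (under 40% early, over 60% late) it is early; where it lies on the way, in per cent of the stretch, is another measure. Along the path the bonds change in one stage.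

Now for the heights. The level is B3LYP-D3(BJ)/def2-SVP in the gas phase and the energies are given in electronic energy, unless something else is named; a barrier is counted from the complex of the two partners. How high is the barrier? The calculation finds a barrier in electronic energy above the complex of the two partners at B3LYP-D3(BJ)/def2-SVP in the gas phase that comes to 10.7 kcal/mol. Right beside it stands a barrier in electronic energy above the complex of the two partners at ωB97M-V/def2-TZVP//B3LYP-D3(BJ)/def2-SVP in the gas phase that comes to 12.1 kcal/mol.

How do C7-C5 and C8-C2 stand once the summit is passed? At 49% of the stretch of the path in which the bonds change the electronic energy at B3LYP-D3(BJ)/def2-SVP in the gas phase is 1.8 kcal/mol above the complex of the two partners, with C7-C5 at 2.21 Å (bond order 0.48), C8-C2 at 2.14 Å (0.54).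

Look once more at C7-C5 and C8-C2. At 96% of that stretch the energy is -65.0 kcal/mol, with C7-C5 at 1.64 Å (bond order 0.98), C8-C2 at 1.61 Å (0.96).

The point at 96% of that stretch is not the path's end: its energy stands 23.7 kcal/mol above the minimum at the product end of the path. The calculation gives a -88.7 kcal/mol reaction energy in electronic energy between the minima at the two ends of the path at B3LYP-D3(BJ)/def2-SVP in the gas phase.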